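`C[C@@H]1[C@@H](CO)[C@H:5]2[C:4](=O)[O:7][C@@H:1]1[CH:8]=[CH:9]2`

In the bicyclic reactant, C1 carries the ring oxygen O7, and its neighbouring ring carbon bears the methyl group. C5 carries the carbonyl carbon C4 of the ester group, and its neighbouring ring carbon bears the hydroxymethyl group. On the other side of the bicycle, the double bond C9-C8 links C5 and C1. The step as drawn is `C[C@@H]1[C@@H](CO)[C@H:5]2[C:4](=O)[O:7][C@@H:1]1[CH:8]=[CH:9]2>>O=[C:4]=[O:7].C[C@@H]1[C@@H](CO)[CH:5]=[CH:9][CH:8]=[CH:1]1`. The step drawn here, read from left to right, is a retro-Diels-Alder loss of carbon dioxide from the bicyclic adduct of a 2-pyrone and an alkene. Two bonds break, C5-C4 and C1-O7. C5-C9 and C8-C1 each rise to a double bond, as does O7-C4 in the departing carbon dioxide, and C9-C8 drops to a single bond.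

From the structures one would expect the formation of carbon dioxide and the conjugation gained in the cyclohexadiene to drive the step against the loss of two single bonds. The forecaster reasoned that carbon dioxide would be a poor dienophile because its carbon-oxygen pi bond would be strong. The forecaster concluded that the extrusion would be downhill in electronic energy. The forecaster reasoned that the extrusion would need heating.

One saddle point can be quoted as several numbers, all correct, and the convention comes first. Here, energies are given in electronic energy at ωB97M-V/def2-TZVP//B3LYP-D3(BJ)/def2-SVP in the gas phase and a barrier is counted from the reactant at its lowest located minimum, unless something else is named. The calculation gives a barrier of 37.6 kcal/mol at ωB97M-V/def2-TZVP//B3LYP-D3(BJ)/def2-SVP in the gas phase, in electronic energy, above the reactant at its lowest located minimum. The blind forecast of 33.0 kcal/mol for the barrier in electronic energy above the reactant at its lowest located minimum at ωB97M-V/def2-TZVP//B3LYP-D3(BJ)/def2-SVP in the gas phase was 4.6 kcal/mol too low.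

The count can begin elsewhere. A second starting point yields a barrier of 37.0 kcal/mol at ωB97M-V/def2-TZVP//B3LYP-D3(BJ)/def2-SVP in the gas phase, in electronic energy, above the minimum at the reactant end of the path.

The next question concerns the method. On that question, level after level on the same structures (the saddle point and the minima on both sides, from B3LYP-D3(BJ)/def2-SVP), the barrier in electronic energy above the reactant at its lowest located minimum in the gas phase reads 31.1 kcal/mol at B3LYP-D3(BJ)/def2-SVP, 38.0 kcal/mol at M06-2X/def2-TZVP, 34.7 kcal/mol at ωB97X-D/6-311+G(d,p), 38.3 kcal/mol at ωB97X-D/def2-SVP and 37.6 kcal/mol at ωB97M-V/def2-TZVP. Set against the geometry's own level, going from B3LYP-D3(BJ)/def2-SVP to M06-2X/def2-TZVP//B3LYP-D3(BJ)/def2-SVP, in electronic energy in the gas phase, raises the barrier, counted from the reactant at its lowest located minimum, by 6.9 kcal/mol. In the same comparison, going from B3LYP-D3(BJ)/def2-SVP to ωB97X-D/6-311+G(d,p)//B3LYP-D3(BJ)/def2-SVP, in electronic energy in the gas phase, raises the barrier, counted from the reactant at its lowest located minimum, by 3.6 kcal/mol. Finally on this point, going from B3LYP-D3(BJ)/def2-SVP to ωB97X-D/def2-SVP//B3LYP-D3(BJ)/def2-SVP, in electronic energy in the gas phase, raises the barrier, counted from the reactant at its lowest located minimum, by 7.2 kcal/mol.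

Continuum media enter last, two for each solvent. For the polar nitrile, the barrier, counted from the reactant at its lowest located minimum, falls by 2.2 kcal/mol on the way from the gas phase into a conductor-like polarizable continuum model of acetonitrile, at B3LYP-D3(BJ)/def2-SVP, in electronic energy. With the second model, the barrier, counted from the reactant at its lowest located minimum, falls by 2.1 kcal/mol on the way from the gas phase into the SMD (solvation model based on density) continuum model of acetonitrile, at B3LYP-D3(BJ)/def2-SVP, in electronic energy. For the aromatic solvent, the barrier, counted from the reactant at its lowest located minimum, falls by 1.1 kcal/mol on the way from the gas phase into a conductor-like polarizable continuum model of toluene, at B3LYP-D3(BJ)/def2-SVP, in electronic energy. With its second model, the barrier, counted from the reactant at its lowest located minimum, falls by 1.1 kcal/mol on the way from the gas phase into the SMD (solvation model based on density) continuum model of toluene, at B3LYP-D3(BJ)/def2-SVP, in electronic energy.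

There remains the place where the step leads. The step comes out with a -1.5 kcal/mol reaction energy at ωB97M-V/def2-TZVP//B3LYP-D3(BJ)/def2-SVP in the gas phase, in electronic energy, between the minima at the two ends of the path. The geometry's own level has a -5.3 kcal/mol reaction energy at B3LYP-D3(BJ)/def2-SVP in the gas phase, in electronic energy, between the minima at the two ends of the path. Last stands a 0.3 kcal/mol reaction energy at ωB97M-V/def2-TZVP//B3LYP-D3(BJ)/def2-SVP in the gas phase, in electronic energy, between the separate, relaxed molecules of the two sides. The blind forecast of -8.0 kcal/mol for the reaction energy in electronic energy between the separate, relaxed molecules of the two sides at ωB97M-V/def2-TZVP//B3LYP-D3(BJ)/def2-SVP in the gas phase was 8.3 kcal/mol too low.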